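`C[C:3](=O)[N:9]1C[CH2:2]1`

Let us begin with what the drawing gives us. An acetyl group sits on N9, the nitrogen of a three-membered ring. C3 is the carbonyl carbon of that group, and it carries a methyl group. Next to N9 in the ring stands C2, which bears H2, and the third ring atom is a methylene carbon.

We write the step on the board: `C[C:3](=O)[N:9]1C[CH2:2]1>>C[CH:3]=O.C1[N:9]=[CH:2]1`. Now we read across it. Two bonds break, C2-H2 and C3-N9, and one forms, C3-H2. H2 passes from C2 to C3, and N9-C2 rises to a double bond. The ring stays three-membered, and the carbonyl fragment leaves as `C[CH:3]=O`. At the saddle point the reacting atoms C3, N9, C2 and H2 form a ring of four atoms.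

The saddle point and the minima on both sides are optimised at B3LYP-D3(BJ)/def2-SVP, and every other level that we bring in is a single point on those structures. So we have some open questions for the board. How high is the barrier at each level? What reaction energy does each level give? And how far does each level stand from the level of the geometry?

The level is B3LYP-D3(BJ)/def2-SVP in the gas phase and the energies are given in electronic energy, unless something else is named; a barrier is counted from the minimum at the reactant end of the path. The calculation gives the step a barrier of 88.6 kcal/mol in electronic energy above the minimum at the reactant end of the path at B3LYP-D3(BJ)/def2-SVP in the gas phase. Our second entry on the board is a barrier of 89.2 kcal/mol in electronic energy above the minimum at the reactant end of the path at B3LYP/def2-SVP//B3LYP-D3(BJ)/def2-SVP in the gas phase. The third entry is a barrier of 90.0 kcal/mol in electronic energy above the minimum at the reactant end of the path at M06-2X/def2-TZVP//B3LYP-D3(BJ)/def2-SVP in the gas phase. The fourth entry is a barrier of 89.6 kcal/mol in electronic energy above the minimum at the reactant end of the path at ωB97M-V/def2-TZVP//B3LYP-D3(BJ)/def2-SVP in the gas phase.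

Now we turn to the other end of the path, in the same order. We start this column with a reaction energy of 42.1 kcal/mol in electronic energy between the minima at the two ends of the path at B3LYP-D3(BJ)/def2-SVP in the gas phase. Beside it we write a reaction energy of 41.1 kcal/mol in electronic energy between the minima at the two ends of the path at B3LYP/def2-SVP//B3LYP-D3(BJ)/def2-SVP in the gas phase. Then comes a reaction energy of 40.9 kcal/mol in electronic energy between the minima at the two ends of the path at M06-2X/def2-TZVP//B3LYP-D3(BJ)/def2-SVP in the gas phase. The column closes with a reaction energy of 40.1 kcal/mol in electronic energy between the minima at the two ends of the path at ωB97M-V/def2-TZVP//B3LYP-D3(BJ)/def2-SVP in the gas phase.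

That leaves the barrier entries, which we now set against the level of the geometry, one at a time. As for the dispersion term, at B3LYP-D3(BJ)/def2-SVP, in electronic energy, the D3(BJ) dispersion term moves the barrier, counted from the minimum at the reactant end of the path, by 0.6 kcal/mol, which counts as about the same. Turning to the third entry, in electronic energy in the gas phase, the change from B3LYP-D3(BJ)/def2-SVP to M06-2X/def2-TZVP//B3LYP-D3(BJ)/def2-SVP raises the barrier, counted from the minimum at the reactant end of the path, by 1.4 kcal/mol. For the fourth entry, in electronic energy in the gas phase, the change from B3LYP-D3(BJ)/def2-SVP to ωB97M-V/def2-TZVP//B3LYP-D3(BJ)/def2-SVP moves the barrier, counted from the minimum at the reactant end of the path, by 1.0 kcal/mol, which counts as about the same.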